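Question: for the rearrangement `C/C=[C:1](/O)[N:6](C)[C-:8]=[NH2+]>>C/C=[C:1](O)\[C:8](N)=[N:6]\C`, follow the changing bonds along the computed path and say where the transition state lies and how high the barrier is.

Answer. Start with the reactant `C/C=[C:1](/O)[N:6](C)[C-:8]=[NH2+]` as drawn. C1 is an alkene carbon. It carries a hydroxyl group, it is doubly bonded to a carbon that bears a methyl group, and it is singly bonded to N6. N6 has three substituents: C1, a methyl group and C8. C8 is drawn with a formal negative charge and a double bond to a terminal nitrogen that holds two hydrogens and a formal positive charge. C1 and C8 are thus both attached to N6 and have no bond to each other.

In the product `C/C=[C:1](O)\[C:8](N)=[N:6]\C` the alkene carbon C1 keeps its hydroxyl group and its double bond. It is now attached to C8. N6 keeps its methyl group, and the terminal nitrogen is drawn as a neutral amino group on C8. Four bonds are involved. C8-C1 forms. C1-N6 breaks. C8-N6 rises to a double bond, and the bond from C8 to the terminal nitrogen drops to a single bond. The group on C1 moves from N6 to the neighbouring C8, and the reacting atoms C1, N6 and C8 form a ring of three atoms at the transition state.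

Three things are open. How do the lengths and bond orders of the two bonds at C1 stand at chosen points of the path? Where on the path is the transition state? How high is the barrier?

Two conventions are needed: by bond order is meant the Wiberg bond order in the IAO basis, and unless something else is named, an energy here is an electronic energy at B3LYP-D3(BJ)/def2-SVP in the gas phase, and a barrier is counted from the minimum at the reactant end of the path.

On the reactant side of the summit, look at the distance from C8 to C1 and at the bond that holds C1 on N6. 27% into the stretch of the path in which the bonds change, the electronic energy at B3LYP-D3(BJ)/def2-SVP in the gas phase stands at 35.7 kcal/mol above the minimum at the reactant end of the path; C8-C1 is 1.89 Å long (bond order 0.24), C1-N6 is 1.48 Å long (0.91).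

Do the bonds change in separate stages? In the calculation, along the path the bonds change in one stage.

Where is the summit? According to the computed path, the transition state lies at 54% of the stretch of the path in which the bonds change, and judged by how far the bond changes have come, the transition state is central. As for the two bonds at C1 there, C8-C1 is further along than C1-N6 at the transition state.

Beyond the summit, look at the same two bonds again. 75% into the stretch of the path in which the bonds change, the electronic energy at B3LYP-D3(BJ)/def2-SVP in the gas phase stands at 37.1 kcal/mol above the minimum at the reactant end of the path; C8-C1 is 1.55 Å long (bond order 0.89), C1-N6 is 1.89 Å long (0.22).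

What remains is the height of the summit. The path itself has a barrier in electronic energy above the minimum at the reactant end of the path at B3LYP-D3(BJ)/def2-SVP in the gas phase that comes to 48.4 kcal/mol. A single-point energy on the same geometries yields a barrier in electronic energy above the minimum at the reactant end of the path at ωB97M-V/def2-TZVP//B3LYP-D3(BJ)/def2-SVP in the gas phase that comes to 51.0 kcal/mol.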